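Which ring of atoms carries the bond changes at the saddle point of the step `[H]/N=[C:5](\C)[O:6][CH2:1][OH:9]>>[O:6]=[CH2:1].[H]/N=[C:5](\C)[OH:9]`, and what are those changes? A carbon-oxygen bond forms, two carbon-oxygen bonds break and a carbon-oxygen single bond becomes a double bond: this pattern the step shares with the other members of its class, steps that start from one molecule, all from two public data sets, all recomputed at one level. Membership goes by the changing bonds and by which of them share an atom, not by what else the molecule bears; the largest member has 10 non-hydrogen atoms.

The reactant `[H]/N=[C:5](\C)[O:6][CH2:1][OH:9]` is a single open-chain molecule. Its carbon C5 carries a methyl group, a double bond to an imine nitrogen that bears one hydrogen, and a single bond to O6. O6 bears no hydrogen and links C5 to C1. C1 is a methylene carbon with two hydrogens, and its remaining bond goes to O9, a hydroxyl oxygen with one hydrogen. The reacting atoms are C5, O6, C1 and O9, and these four form the ring at the saddle point. One bond forms and two break: C5-O9 forms, C5-O6 breaks and C1-O9 breaks. C1-O6 rises to a double bond. One molecule gives two. The new double bond to O6 and the two hydrogens on C1 make up formaldehyde, `[O:6]=[CH2:1]`. The other product, `[H]/N=[C:5](\C)[OH:9]`, has the new bond C5-O9: C5 now bears the hydroxyl group at O9 beside its methyl group and the imine nitrogen.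

B3LYP-D3(BJ)/def2-SVP for energies, geometries and harmonic frequencies alike, an ideal gas at 298.15 K and 1 atm; in this class one molecule passes through the saddle point, and barriers count from the minimum at the reactant end of the path. From electronic to Gibbs free energy a barrier adds three changes: zero-point energy, thermal enthalpy, and entropy times minus the temperature. For this step the calculation gives 59.4 kcal/mol in electronic energy and 56.9 kcal/mol in free energy: its correction is -2.5 kcal/mol. Four in five of 110 counted steps of the class show a correction from -3.4 kcal/mol to -0.9 kcal/mol, median -2.1 kcal/mol; this step's correction lies inside that range. With 2.1 kcal/mol taken off, the electronic barrier met the barrier in free energy within 1.3 kcal/mol in at least four of five counted steps; the same serves for a further step of the class. Here: 59.4 kcal/mol less 2.1 kcal/mol leaves 57.3 kcal/mol, against 56.9 kcal/mol computed: 0.4 kcal/mol apart, inside the margin.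

How often such an estimate holds was counted on some computed cases of the class; for further cases it may hold less often.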